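Look at the groups on the reacting atoms in this reaction: `COC(=O)[N-:3]/[N+:5](C)=[N:8]/C.C[CH:6]=[CH2:2]>>COC(=O)[N:3]1[N:5](C)[N:8](C)[CH2:2][C@@H:6]1C`. As drawn, from left to right, this step is a 1,3-dipolar cycloaddition of an azimine to an alkene.

On the left you have two molecules. What is `C/[N:8]=[N+:5](\C)[N-:3]C(=O)OC`? It is a chain of three nitrogens, N3, N5 and N8. N3 carries the methoxycarbonyl group and a formal negative charge. N5, in the middle, carries a methyl group and a formal positive charge. N8 carries a methyl group and is double-bonded to N5. The other molecule, `[CH2:2]=[CH:6]C`, is propene: C2 is its methylene end, and C6 carries one hydrogen and a methyl group, with a double bond between the two carbons.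

What do you find on the right? You find one molecule, `COC(=O)[N:3]1[C@@H:6](C)[CH2:2][N:8](C)[N:5]1C`, with a ring of five atoms: N3, N5, N8, C2 and C6. Which bonds are new? N8-C2 and N3-C6 are new, and they join the two molecules. Does any bond break outright? None does. N8-N5 drops to a single bond, and C2-C6 drops to a single bond. The formal charges on N3 and N5 are gone. The methoxycarbonyl group and the methyl group of C6 now stand on neighbouring ring atoms, and C6 is a stereocentre, drawn with one configuration.

The comparison is of electronic energies in the gas phase; reaction energies are differences between the separate, relaxed molecules of the two sides; only the level of the energy changes: the geometries are those of B3LYP-D3(BJ)/def2-SVP. This step's reaction energy is -33.7 kcal/mol at B3LYP/def2-SVP and -41.7 kcal/mol at B3LYP-D3(BJ)/def2-SVP; the shift is -8.0 kcal/mol. Over 232 counted steps of this class, the same change of level shifts the reaction energy by -9.4 kcal/mol in the median, by -10.9 kcal/mol to -7.8 kcal/mol in eight of ten; this step, one of those counted, lies inside that span. On a further step of the class, the class's rule gives its reaction energy at B3LYP-D3(BJ)/def2-SVP as the one at B3LYP/def2-SVP less 9.4 kcal/mol, allowing 1.6 kcal/mol, as far as that span reaches from the median; that margin is on the change of level alone. Applied to this step, the rule turns -33.7 kcal/mol into -43.1 kcal/mol (less 9.4 kcal/mol); the value computed at B3LYP-D3(BJ)/def2-SVP is -41.7 kcal/mol, 1.4 kcal/mol away, inside the margin.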